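Which groups sit on or next to the reacting atoms of `C=C/[CH:8]=[N+:5](/C)[CH2-:1].N#CC[CH:6]=[CH2:9]>>C=C[C@@H:8]1[N:5](C)[CH2:1][C@@H:6](CC#N)[CH2:9]1`?

As drawn, from left to right, this step is a 1,3-dipolar cycloaddition of an azomethine ylide to an alkene.

One partner carries three reacting atoms in a row: C8, N5 and C1. C8 bears a vinyl group and one hydrogen, and it is drawn with a double bond to N5. N5 bears a methyl group and a formal positive charge. C1 is a methylene end with a formal negative charge, joined to N5 by a single bond. The two formal charges cancel, and this partner is neutral overall.

What does the other partner bring? It is a terminal alkene with its double bond between C6 and C9. C9 is a methylene end. C6 bears one hydrogen and a cyanomethyl group, so one methylene carbon stands between C6 and the cyano group.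

Which bonds change? Two bonds form: C8-C9 links the vinyl-bearing carbon to the methylene end of the alkene, and C1-C6 links the methylene end of the other partner to the alkene carbon that bears the cyanomethyl group. C8-N5 drops to a single bond, and C9-C6 drops to a single bond. N5-C1 is drawn as a single bond on both sides. At the saddle point the reacting atoms C1, N5, C8, C9 and C6 form a ring of five atoms, and the transition state is endo.

What is new in the product? It has a saturated five-membered ring of one nitrogen and four carbons, and it carries no formal charges. N5 is a neutral ring nitrogen with its methyl group. C8 bears the vinyl group, C6 bears the cyanomethyl group, and each is drawn as a stereocentre. C1 and C9 are ring methylene groups.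

Both barriers are electronic energies in the gas phase, counted from the complex of the two partners, on geometries from B3LYP-D3(BJ)/def2-SVP. Counted from the separated molecules this step's barrier at B3LYP/def2-SVP is 6.8 kcal/mol: the two first bind to a complex 1.0 kcal/mol below them, and it is from that complex that the climb to the saddle point starts; so the barriers here count from it. Keep basis-set superposition in mind: with a double-zeta basis, partners that sit close use each other's basis functions, so the complex and the saddle point both come out a few kcal/mol too low relative to the separated molecules.

At B3LYP/def2-SVP this step's barrier is 7.8 kcal/mol, at B3LYP-D3(BJ)/def2-SVP 5.2 kcal/mol: a move by -2.6 kcal/mol. Among the 308 steps of its class computed alike the median move is -2.1 kcal/mol; between -3.2 kcal/mol and -1.3 kcal/mol lie eight of ten: this step lies inside that span. The barrier at B3LYP/def2-SVP with the class's median added came within 1.1 kcal/mol of the barrier at B3LYP-D3(BJ)/def2-SVP in eight of ten or more of these steps: allow for as much on a next step of the class. For this step too the sum came within the allowance: 5.7 kcal/mol, 0.5 kcal/mol from its barrier at B3LYP-D3(BJ)/def2-SVP; without the median added the miss is 2.6 kcal/mol; this step is one of the 308 steps counted.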